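Note to self on the formyl shift in `N/N=C(\O)OC=O`. What the forecaster could see: the two drawn structures, the list of bonds that change, and the level and medium of the question. What it could not see: any energy, any length, any bond order from the calculation.

Structures as drawn, with labels: `N/[N:7]=[C:4](\O)[O:8][CH:1]=O>>N[N:7]([CH:1]=O)[C:4](O)=[O:8]`. The formyl carbon C1 hangs on O8. O8 sits on C4, and C4 is double-bonded to N7, which carries the amino group. In the product `N[N:7]([CH:1]=O)[C:4](=[O:8])O` the formyl group sits on N7. So C1-N7 forms and C1-O8 breaks. C4-N7 drops to a single bond and C4-O8 rises to a double bond. N7, C4, O8 and C1 are joined in a row, so the reacting atoms close a ring of four atoms at the transition state.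

Now the forecast. The forecaster reasoned that the nitrogen lone pair would attack the formyl carbon while the bond to oxygen lengthens. It thought that the small ring would be the costly feature, with poor alignment for attack on the carbonyl carbon. The departing oxygen was expected to be stabilised as an emerging carbonyl. The amino group was expected to add some nucleophilicity at nitrogen. Even so, the forecaster expected the ring to keep the climb high. On the position, the forecaster argued that both partial bonds in a four-centre shift should be stretched to a like degree, so the saddle point should lie in the middle of the path. It guessed that the breaking bond would be the shorter of the two partial bonds.

Then the calculation, geometry to begin with. The saddle point has C1-N7 at 1.92 Å and C1-O8 at 1.73 Å at the transition state. For reference, the formyl carbon starts from a C1-O8 distance of 1.38 Å at the reactant end of the path and ends with a C1-N7 distance of 1.41 Å at the product end of the path. The saddle point carries a single imaginary frequency of 389i cm-1. On the course of the path, along the path the bonds change in one stage.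

A word on bookkeeping: the bond orders are of Wiberg's kind, in the IAO basis and the charges are IAO charges, at B3LYP-D3(BJ)/def2-SVP. The calculation gives C1-N7 with a bond order of 0.41 at the transition state and C1-O8 with a bond order of 0.50. The backbone of the ring shows C4-O8 with a bond order of 1.25 and C4-N7 with a bond order of 1.48. As a measure of position, on average the two forming and breaking bonds stand at 44% of their change in bond order.

Now the energies, and the convention for them: energies are given in electronic energy at ωB97M-V/def2-TZVP//B3LYP-D3(BJ)/def2-SVP in the gas phase, unless something else is named, and a barrier is counted from the minimum at the reactant end of the path. The calculation gives a barrier of 23.6 kcal/mol in electronic energy above the minimum at the reactant end of the path at ωB97M-V/def2-TZVP//B3LYP-D3(BJ)/def2-SVP in the gas phase. Across the whole step it gives a reaction energy of -20.3 kcal/mol in electronic energy between the minima at the two ends of the path at ωB97M-V/def2-TZVP//B3LYP-D3(BJ)/def2-SVP in the gas phase.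

Verdicts, item by item. On the climb: the blind forecast of 30.0 kcal/mol for the barrier in electronic energy above the minimum at the reactant end of the path at ωB97M-V/def2-TZVP//B3LYP-D3(BJ)/def2-SVP in the gas phase came out 6.4 kcal/mol too high. On where the saddle point lies: the blind forecast that the transition state would be central holds: the saddle point is central. On the new bond: the blind forecast of 1.95 Å for C1-N7 at the transition state came out 0.03 Å too long, which counts as a hit. On the old bond: the forecast of 1.75 Å for C1-O8 came out 0.02 Å too long, which counts as a hit.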